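Notes to self, group by group, on `CN[CH:6]=[O:1].C[O:5][N:7](C)[CH3:2]>>CN[CH:6]([OH:1])[O:5]C.C[N:7]=[CH2:2]`. The first molecule, `CN[CH:6]=[O:1]`, has one reacting carbon, C6, and it carries three things: the doubly bonded oxygen O1, a hydrogen, and a nitrogen with a methyl group on it. The second molecule, `C[O:5][N:7](C)[CH3:2]`, is built around N7, which carries a methyl group, the carbon C2 and the oxygen O5. C2 is itself a methyl carbon, and H2 is one of its three hydrogens. O5 sits between N7 and a methyl group of its own.

Now the changes, read off the two sides of the drawing. O5-C6 forms and H2-O1 forms. C2-H2 breaks and N7-O5 breaks. C6-O1 drops to a single bond, and C2-N7 rises to a double bond. On the right stand `CN[CH:6]([OH:1])[O:5]C`, where C6 bears O1, O5 and the nitrogen, and `[CH2:2]=[N:7]C`. Going round the atoms, C2, H2, O1, C6, O5 and N7 make up the ring of six atoms at the transition state.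

What would one expect from this alone? The forecaster reasoned that O5 would be a poor nucleophile. It argued that the weak bond to N7 would still let O5 start a contact with the carbon C6. The forecaster thought that O1 would become strongly basic only once C6 had started to take up O5. It concluded that O5-C6 would change before H2-O1. The forecaster assumed that the movements were coupled through one cycle and that no intermediate was plausible. It inferred that the path would run in one stage. The transition state should be central, the partly done changes at the heavy atoms balancing a hydrogen transfer only just begun. The forecaster argued that giving up the amide conjugation and the carbonyl pi bond would be expensive. It expected the breaking of a carbon-hydrogen bond to add to that cost.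

Time to leave the drawing. Energies are given in electronic energy at B3LYP-D3(BJ)/def2-SVP in the gas phase, unless something else is named, and a barrier is counted from the complex of the two partners. The bond orders are of Wiberg's kind, in the IAO basis and the charges are IAO charges. Four bonds are worth watching along the way: the two that form and the two that break.

What does the ring of six atoms look like on the climb, with all four bonds in play? At 51% of the stretch of the path in which the bonds change the electronic energy at B3LYP-D3(BJ)/def2-SVP in the gas phase is 50.9 kcal/mol above the complex of the two partners, with O5-C6 at 2.09 Å (bond order 0.20), H2-O1 at 1.36 Å (0.28), C2-H2 at 1.24 Å (0.58), N7-O5 at 1.99 Å (0.52).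

Where does the transition state lie? The transition state lies at 55% of the stretch of the path in which the bonds change. The blind forecast that the transition state would be central holds: judged by how far the bond changes have come, the transition state is central.

How high is that point? The climb comes out as a barrier of 52.3 kcal/mol in electronic energy above the complex of the two partners at B3LYP-D3(BJ)/def2-SVP in the gas phase. Right beside it stands a barrier of 61.7 kcal/mol in electronic energy above the complex of the two partners at ωB97M-V/def2-TZVP//B3LYP-D3(BJ)/def2-SVP in the gas phase. The blind forecast of 40.0 kcal/mol for the barrier in electronic energy above the complex of the two partners at B3LYP-D3(BJ)/def2-SVP in the gas phase lies 12.3 kcal/mol under the calculated value.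

Do the bonds change together or one after the other? Start at the transition state itself. At the transition state, H2-O1, C2-H2 and N7-O5 are about equally far along. The bond to set beside those three is the new one at C6. H2-O1 is further along than O5-C6 at the transition state. Next, the place on the path for each bond in turn. N7-O5 is half changed at 53% of the stretch of the path in which the bonds change, C2-H2 is half changed at 54% of that stretch and H2-O1 is half changed at 54% of that stretch. The hydrogen transfer is thus further along at the transition state than the forecaster expected. For the new bond at C6, O5-C6 is half changed at 70% of that stretch. As to the sequence, the blind forecast that O5-C6 would change before H2-O1 along the path has the numbers leaning against it: they put H2-O1 ahead, though not by enough on every measure for a firm call. The forecast that the path would run in one stage holds: along the path the bonds change in one stage.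

Past the transition state, look at the same four bonds once more: the new contacts at C6 and O1 on one side, the old bonds at C2 and N7 on the other. At 97% of the stretch of the path in which the bonds change the electronic energy at B3LYP-D3(BJ)/def2-SVP in the gas phase is 20.8 kcal/mol above the complex of the two partners, with O5-C6 at 1.71 Å (bond order 0.68), H2-O1 at 0.97 Å (0.79), C2-H2 at 1.83 Å (0.06), N7-O5 at 2.30 Å (0.04). At 97% of that stretch the path is not yet at its end: the energy there lies 33.2 kcal/mol above the minimum at the product end of the path. The calculation gives a reaction energy in electronic energy between the minima at the two ends of the path at B3LYP-D3(BJ)/def2-SVP in the gas phase that comes to -12.4 kcal/mol.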